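The groups on and next to the reacting atoms can be read straight off the drawing: `C[N-:2][N+:4]#[C:5]c1ccc(F)cc1.Cl[C:8]#[CH:7]>>C[n:2]1[n:4][c:5](-c2ccc(F)cc2)[c:8](Cl)[cH:7]1`. The step drawn here, read from left to right, is a 1,3-dipolar cycloaddition of a nitrile imine to an alkyne.

In `C[N-:2][N+:4]#[C:5]c1ccc(F)cc1`, a methyl group sits on N2, which carries the formal negative charge. N2 is bonded to N4, which carries the formal positive charge and bears no group of its own. N4 is joined by a triple bond to C5, and C5 bears a phenyl ring with a fluorine atom para to the point of attachment. The reacting chain therefore runs N2, N4, C5, with the methyl group at one end and the fluorophenyl ring at the other. The other molecule, `[CH:7]#[C:8]Cl`, is an alkyne of two carbons joined by a triple bond. C8 bears a chlorine atom and C7 bears a hydrogen atom.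

Two bonds form, each between an end of the chain and an end of the alkyne. C5-C8 forms, joining the carbon with the fluorophenyl ring to the carbon with the chlorine. N2-C7 forms, joining the nitrogen with the methyl group to the carbon with the hydrogen. No bond breaks. C5-N4 and C8-C7, each drawn triple in the reactants, remain as bonds of the new ring. That ring is a five-membered pyrazole made of N2, N4, C5, C8 and C7, and it carries all four groups at its edge, with the formal charges of N2 and N4 gone.

Barriers from the separated molecules, in electronic energy, in the gas phase, on geometries optimised at B3LYP-D3(BJ)/def2-SVP. Between B3LYP/def2-SVP and B3LYP-D3(BJ)/def2-SVP this step's barrier moves by -6.7 kcal/mol: from 10.2 kcal/mol to 3.5 kcal/mol. Over 103 steps of the class, computed alike, that change has a median of -5.8 kcal/mol; its middle eight tenths run from -7.5 kcal/mol to -4.8 kcal/mol: this step lies inside that span. The barrier at B3LYP/def2-SVP with the class's median added came within 1.7 kcal/mol of the barrier at B3LYP-D3(BJ)/def2-SVP in eight of ten or more of these steps: allow for as much on a next step of the class. This step's own sum, 4.4 kcal/mol, misses its barrier at B3LYP-D3(BJ)/def2-SVP by 0.9 kcal/mol: within the allowance; with nothing added the two barriers lie 6.7 kcal/mol apart; this step is one of the 103 steps counted.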